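Fluoro member: `CC(C)(F)[C:3]#[CH:2].C[BH:4]C>>CC(C)(F)[C:3](=[CH2:2])[B:4](C)C`. Ethyl member: `CCC(C)(C)[C:3]#[CH:2].C[BH:4]C>>CCC(C)(C)[C:3](=[CH2:2])[B:4](C)C`. The pair shown is made of two reactions of a single class: from left to right as drawn, a hydroboration of an alkyne by a free monomeric borane, boron and hydrogen adding to one side over four centres each time.

One swap separates the two structures: the fluoro member has a fluorine atom on the carbon bonded to C3, and the ethyl member has an ethyl group on that carbon. Left-hand side of each member: two separate molecules, a terminal alkyne with its triple bond between C3 and C2, and dimethylborane, in which boron atom B4 carries hydrogen atom H4. Right-hand side of each member: one molecule, an alkene with the dimethylboryl group on C3 and a methylene end at C2. The bonds are told once here, for both members. The right-hand side has two new bonds that the left-hand side lacks, C3-B4 and C2-H4. B4-H4 breaks and is gone from the right-hand side. C3-C2 is drawn triple on the left-hand side and double on the right-hand side. Now the changed group. On each side it is attached to the carbon next to C3, which puts it two bonds from C3 and three bonds from C2.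

One definition serves both members: right-hand side less left-hand side, taken between the separate, relaxed molecules of the two sides; the level B3LYP-D3(BJ)/def2-SVP and the gas phase are common to the four reaction energies; two reaction energies within 1.0 kcal/mol of each other are too close to call; otherwise the more negative one is named as the lower; reactants and products keep the structures optimised at B3LYP-D3(BJ)/def2-SVP, where their harmonic frequencies are computed as well; each free energy is that of ideal gases at 1 atm and 298.15 K; where two molecules become one, the free motion of two is traded for vibration in one, and the entropy so lost puts the reaction energy in free energy above the electronic one. Taken in electronic energy, the reaction energy is -54.9 kcal/mol in the fluoro member's case and -47.7 kcal/mol in the ethyl member's, so that the fluoro member lies 7.2 kcal/mol lower. The fluoro member's reaction energy in free energy amounts to -38.8 kcal/mol, the ethyl member's to -31.8 kcal/mol, so that the fluoro member lies 7.0 kcal/mol lower. Run the ethyl member's reaction forwards and the fluoro member's backwards, on paper: the energy of that exchange is the ethyl member's reaction energy less the fluoro member's. The shifts from electronic energy to free energy are +16.1 kcal/mol (the fluoro member) and +15.9 kcal/mol (the ethyl member); the difference was +7.2 kcal/mol and becomes +7.0 kcal/mol: a change of 0.2 kcal/mol. From 50 reactions of this class 75 pairs were formed and counted: the median sizes are 15.7 kcal/mol for the shift of a reaction energy and 0.5 kcal/mol for the change of a difference; in eight pairs out of ten the change stays at 0.8 kcal/mol or less; 50 pairs can be ranked in electronic energy, and in free energy the ranking is unchanged in 47, reversed in none and lost, as too close, in 3; this pair was itself counted. If the pair is a new one of this class, estimate the difference in free energy by the one in electronic energy; eight times out of ten the two lie within 0.8 kcal/mol; of the 50 ranked pairs the ranking survives in 47; for a single reaction energy the median shift is 15.7 kcal/mol, two times the difference's 0.5 kcal/mol or more; whether the harmonic treatment is right in itself, these counts do not say. In this pair the difference changes by 0.2 kcal/mol, within the rule's 0.8 kcal/mol; the fluoro member stays the lower member, in electronic energy and in free energy.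

How often such an estimate holds was counted on some computed cases of the class; for further cases it may hold less often.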